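Take the ring in `N#C[C:2]1=[C:5](c2ccc(Br)cc2)[O:8][C:9](=[O:10])[C:1]1=[O:4]>>N#C[C:2]([C:5](c1ccc(Br)cc1)=[O:8])=[C:1]=[O:4].[C-:9]#[O+:10]` and read what sits on it. C2 carries the cyano group, C5 carries the bromophenyl group, and C2 and C5 share the ring double bond. O8 joins C5 to C9, while C9 and C1 are neighbouring carbonyl carbons, with O10 on C9 and O4 on C1.

The step drawn here, read from left to right, is a loss of carbon monoxide from a furan-2,3-dione to an alpha-oxoketene.

What has to change? O8-C9 breaks and C9-C1 breaks, so C9 leaves with O10. C2-C5 drops to a single bond, O8-C5 rises to a double bond, C1-C2 rises to a double bond, and C9-O10 rises to a triple bond.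

How hard should that be? The forecaster reasoned that C9-C1 joins two carbonyl carbons and should be weak. The forecaster reasoned that the electrons left on O8 would pass into a ketone carbonyl conjugated with the bromophenyl ring. The cyano group on C2 should stabilise the new ketene, and carbon monoxide should leave as a stable diatomic. The forecaster expected the step to be comparatively easy on these counts. For the overall energy, the forecaster reasoned that opening the ring and releasing the diatomic would roughly balance the cost of a cumulated ketene. The forecaster concluded that the step should be close to thermoneutral and slightly downhill.

How high is the climb? Fix the convention: barriers are counted from the reactant at its lowest located minimum; unless something else is named they are given in electronic energy, in the gas phase, at ωB97M-V/def2-TZVP//B3LYP-D3(BJ)/def2-SVP. For this saddle point the calculation finds a barrier in electronic energy above the reactant at its lowest located minimum at ωB97M-V/def2-TZVP//B3LYP-D3(BJ)/def2-SVP in the gas phase that comes to 29.1 kcal/mol. On that height, the blind forecast of 31.0 kcal/mol for the barrier in electronic energy above the reactant at its lowest located minimum at ωB97M-V/def2-TZVP//B3LYP-D3(BJ)/def2-SVP in the gas phase was 1.9 kcal/mol too high, which counts as a hit.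

What happens when the vibrations enter? Zero-point energy brings a barrier in electronic energy with zero-point energy above the reactant at its lowest located minimum at ωB97M-V/def2-TZVP//B3LYP-D3(BJ)/def2-SVP in the gas phase that comes to 26.1 kcal/mol. Enthalpy brings a barrier in enthalpy above the reactant at its lowest located minimum at ωB97M-V/def2-TZVP//B3LYP-D3(BJ)/def2-SVP in the gas phase that comes to 26.9 kcal/mol. Next comes a barrier in free energy (harmonic, 1 atm) above the reactant at its lowest located minimum at ωB97M-V/def2-TZVP//B3LYP-D3(BJ)/def2-SVP in the gas phase that comes to 24.7 kcal/mol.

The treatment after Grimme places each vibration's entropy between that of a harmonic oscillator and that of a free rotor, the softer the vibration the closer to the rotor, while zero-point energy and enthalpy stay harmonic. With that treatment you reach a barrier in free energy (low modes after Grimme, 1 atm) above the reactant at its lowest located minimum at ωB97M-V/def2-TZVP//B3LYP-D3(BJ)/def2-SVP in the gas phase that comes to 25.2 kcal/mol.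

What about the standard state? The harmonic treatment there gives a barrier in free energy (harmonic, 1 M) above the reactant at its lowest located minimum at ωB97M-V/def2-TZVP//B3LYP-D3(BJ)/def2-SVP in the gas phase that comes to 24.7 kcal/mol. The treatment after Grimme there gives a barrier in free energy (low modes after Grimme, 1 M) above the reactant at its lowest located minimum at ωB97M-V/def2-TZVP//B3LYP-D3(BJ)/def2-SVP in the gas phase that comes to 25.2 kcal/mol.

Where does the count start? The minimum at the reactant end of the path is a starting point of its own. From it you have a barrier in electronic energy above the minimum at the reactant end of the path at ωB97M-V/def2-TZVP//B3LYP-D3(BJ)/def2-SVP in the gas phase that comes to 29.1 kcal/mol.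

And where does the step lead? The path ends with a 14.9 kcal/mol reaction energy in electronic energy between the minima at the two ends of the path at ωB97M-V/def2-TZVP//B3LYP-D3(BJ)/def2-SVP in the gas phase. You also find a 23.7 kcal/mol reaction energy in electronic energy between the minima at the two ends of the path at B3LYP-D3(BJ)/def2-SVP in the gas phase. Finally you have a 17.0 kcal/mol reaction energy in electronic energy between the separate, relaxed molecules of the two sides at ωB97M-V/def2-TZVP//B3LYP-D3(BJ)/def2-SVP in the gas phase. The blind forecast of -4.0 kcal/mol for the reaction energy in electronic energy between the separate, relaxed molecules of the two sides at ωB97M-V/def2-TZVP//B3LYP-D3(BJ)/def2-SVP in the gas phase was 21.0 kcal/mol too low.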